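Notes to self on this step. Bonds to make, read off `N#CC[N:2]=[N+:1]=[N-:8].N#Cc1cccc([C:4]#[CH:9])c1>>N#CC[n:2]1[n:1][n:8][cH:9][c:4]1-c1cccc(C#N)c1`: N2-C4 and N8-C9. Nothing is drawn as breaking outright. C4-C9 does change in the drawing: it starts as the triple bond of the alkyne and ends as a ring bond. N1-N8 also changes, from a link in the azide chain to a ring bond.

Keep the atoms straight. The azide chain runs N2, N1, N8: N2 carries the cyanomethyl group, N1 has the formal plus charge and N8 has the formal minus charge. On the alkyne, C9 is the terminal carbon with its hydrogen, and C4 carries the benzene ring, which has a cyano group meta to the alkyne. The drawn product therefore joins the azide nitrogen bearing the cyanomethyl group to the alkyne carbon bearing the ring. The product holds a five-membered ring, with three nitrogens and two carbons.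

As drawn, from left to right, this step is a 1,3-dipolar cycloaddition of an azide to an alkyne.

Open questions. How high is the saddle point between these ends? What happens to that number if the energy method changes and the structures stay put? What happens once a continuum solvent surrounds the structures? Where does the step end up?

One saddle point can carry several correct numbers, so I have to pin down which one I mean. Convention for these notes: unless the sentence names something else, read every energy as electronic energy at ωB97M-V/def2-TZVP on geometries from B3LYP-D3(BJ)/def2-SVP in the gas phase and every barrier as measured from the separated molecules.

For this saddle point the calculation finds a barrier that comes to 17.5 kcal/mol in electronic energy above the separated molecules at ωB97M-V/def2-TZVP//B3LYP-D3(BJ)/def2-SVP in the gas phase.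

Now freeze the structures and swap only the method used for the energy. One set of structures, the saddle point and the minima on both sides as optimised at B3LYP-D3(BJ)/def2-SVP, gives a barrier in electronic energy above the separated molecules in the gas phase of 11.6 kcal/mol at B3LYP-D3(BJ)/def2-SVP, 17.4 kcal/mol at M06-2X/6-311+G(d,p), 11.5 kcal/mol at PBE0-D3(BJ)/def2-SVP, 15.4 kcal/mol at ωB97X-D/def2-SVP and 17.5 kcal/mol at ωB97M-V/def2-TZVP.

Each of those values can also be set against the level that made the geometry. For the first comparison, with B3LYP-D3(BJ)/def2-SVP as the reference, M06-2X/6-311+G(d,p)//B3LYP-D3(BJ)/def2-SVP gives a barrier, counted from the separated molecules, that is 5.8 kcal/mol higher, in electronic energy in the gas phase. For the second, with B3LYP-D3(BJ)/def2-SVP as the reference, ωB97X-D/def2-SVP//B3LYP-D3(BJ)/def2-SVP gives a barrier, counted from the separated molecules, that is 3.8 kcal/mol higher, in electronic energy in the gas phase. For the third, with B3LYP-D3(BJ)/def2-SVP as the reference, PBE0-D3(BJ)/def2-SVP//B3LYP-D3(BJ)/def2-SVP moves the barrier, counted from the separated molecules, by no more than 0.1 kcal/mol, in electronic energy in the gas phase: the two values count as about the same.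

Solvent comes last, with four continuum settings to go through, two models for each of two solvents. Taking the first solvent, going from the gas phase to a conductor-like polarizable continuum model of acetonitrile at B3LYP-D3(BJ)/def2-SVP, in electronic energy, raises the barrier, counted from the separated molecules, by 2.6 kcal/mol. With the other model of that solvent, going from the gas phase to the SMD (solvation model based on density) continuum model of acetonitrile at B3LYP-D3(BJ)/def2-SVP, in electronic energy, raises the barrier, counted from the separated molecules, by 1.6 kcal/mol. For the second solvent, going from the gas phase to a conductor-like polarizable continuum model of toluene at B3LYP-D3(BJ)/def2-SVP, in electronic energy, raises the barrier, counted from the separated molecules, by 1.5 kcal/mol. With its other model, going from the gas phase to the SMD (solvation model based on density) continuum model of toluene at B3LYP-D3(BJ)/def2-SVP, in electronic energy, moves the barrier, counted from the separated molecules, by 0.5 kcal/mol: the two values count as about the same.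

Where does the step lead? Back to the drawing: the path ends in `N#CCn1nncc1-c1cccc(C#N)c1`, with the ring closed.

The step shows a -65.5 kcal/mol reaction energy in electronic energy between the minima at the two ends of the path at B3LYP-D3(BJ)/def2-SVP in the gas phase. The step also shows a -66.8 kcal/mol reaction energy in electronic energy between the minima at the two ends of the path at ωB97M-V/def2-TZVP//B3LYP-D3(BJ)/def2-SVP in the gas phase.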